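Two partners are drawn. `[CH:9]#[N+:3][NH-:4]` is a chain of three heavy atoms: C9 carries one hydrogen and a triple bond to N3, N3 carries the formal positive charge, and N4 at the other end carries one hydrogen and the formal negative charge. `c1coc([C:6]#[CH:8])n1` has a triple bond between C6 and C8. C8 bears one hydrogen. C6 bears the oxazole ring, a ring of five atoms with one oxygen and one nitrogen, joined through the carbon that stands between these two heteroatoms.

Either end of the chain can meet either end of the triple bond, and this gives the fork. On the substituted carbon at carbon path, `[CH:9]#[N+:3][NH-:4].c1coc([C:6]#[CH:8])n1>>c1coc(-[c:6]2[cH:9][n:3][nH:4][cH:8]2)n1`, C9-C6 forms and N4-C8 forms. The oxazole ring then stands on C6, which lies between C9 and C8 in the new ring and touches neither nitrogen. On the substituted carbon at nitrogen path, `[CH:9]#[N+:3][NH-:4].c1coc([C:6]#[CH:8])n1>>c1coc(-[c:6]2[nH:4][n:3][cH:9][cH:8]2)n1`, C9-C8 forms and N4-C6 forms. Here C6 lies next to N4, which still bears its hydrogen. The kinds of new bond are the same on the two paths: one carbon-carbon bond and one carbon-nitrogen bond. The oxazole ring stands on C6 on both paths. What C6 meets differs: C9 on one path, N4 on the other. Which pairing comes with the lower barrier, and by how much?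

The forecaster thought that N4 would be the more nucleophilic end of the chain and C9 the more electrophilic end. It reasoned that the oxazole ring would polarise the triple bond. The forecaster argued that the main stabilisation would come from conjugation. A carbon bearing the ring should delocalise charge best if it bonds last and most loosely. On the substituted carbon at nitrogen path, C9-C8 was expected to form first and most tightly, with N4-C6 lagging. The oxazole ring would then stabilise C6 throughout. The forecaster expected that the substituted carbon at nitrogen path would have the lower barrier, and it also judged the size of the gap.

What follows is electronic energy at ωB97M-V/def2-TZVP on geometries from B3LYP-D3(BJ)/def2-SVP in the gas phase wherever nothing else is named, with each barrier counted from the separated molecules. The blind forecast that the substituted carbon at nitrogen path would have the lower barrier does not hold: the barrier in electronic energy above the separated molecules at ωB97M-V/def2-TZVP//B3LYP-D3(BJ)/def2-SVP in the gas phase on the substituted carbon at nitrogen path, 6.0 kcal/mol, is higher than that on the substituted carbon at carbon path, 4.8 kcal/mol. On the size of the separation, the blind forecast of 2.0 kcal/mol for the gap by which the substituted carbon at nitrogen path would lie below the other, both barriers taken in electronic energy above the separated molecules at ωB97M-V/def2-TZVP//B3LYP-D3(BJ)/def2-SVP in the gas phase, came out 3.2 kcal/mol too large.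

The geometries come next. Each path passes through a transition state in which the reacting atoms form a ring of five atoms. How long are the forming bonds there, and how far have they come? Bond orders are Wiberg bond orders in the IAO basis, at B3LYP-D3(BJ)/def2-SVP. The saddle point of the substituted carbon at carbon path shows C9-C6 at 2.35 Å and N4-C8 at 2.44 Å at the transition state of the substituted carbon at carbon path. C9-C6 has made 15% of its change in bond order, and N4-C8 has made 15% of its change in bond order. At the transition state of the substituted carbon at carbon path, C9-C6 and N4-C8 are about equally far along.

The same questions go to the other pairing. The optimised structure of the substituted carbon at nitrogen path has C9-C8 at 2.37 Å and N4-C6 at 2.36 Å at the transition state of the substituted carbon at nitrogen path. C9-C8 has made 17% of its change in bond order, and N4-C6 has made 15% of its change in bond order. C9-C8 and N4-C6 are about equally far along at the transition state of the substituted carbon at nitrogen path. Seen along the whole reaction, the transition state is early in both paths.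

With both saddle points described, the two paths can be set side by side. The substituted carbon at carbon path is favoured over the substituted carbon at nitrogen path, of the paths computed. In numbers, the barrier in electronic energy above the separated molecules at ωB97M-V/def2-TZVP//B3LYP-D3(BJ)/def2-SVP in the gas phase of the substituted carbon at nitrogen path lies 1.2 kcal/mol above that of the substituted carbon at carbon path.

The two products come next. The reaction energy in electronic energy between the separate, relaxed molecules of the two sides at ωB97M-V/def2-TZVP//B3LYP-D3(BJ)/def2-SVP in the gas phase on the substituted carbon at carbon path, -117.0 kcal/mol, and that on the substituted carbon at nitrogen path, -117.3 kcal/mol, are about the same. One more pair of barriers remains. The barrier in electronic energy above the separated molecules at B3LYP-D3(BJ)/def2-SVP in the gas phase on the substituted carbon at carbon path, 2.4 kcal/mol, and that on the substituted carbon at nitrogen path, 2.9 kcal/mol, are about the same.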